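Question: in the reaction `O=[S:3]1(=O)[CH2:6][CH:9]=[CH:1][CH2:5]1>>O=[S:3]=O.[CH2:6]=[CH:9][CH:1]=[CH2:5]`, which bonds change, and what barrier does the step carry?

The bonds to be broken are C6-S3 and C5-S3, and no pair of atoms that stood apart in the reactant becomes bonded. C6-C9 rises to a double bond, C1-C5 rises to a double bond, and C9-C1 drops to a single bond.

The reactant `O=[S:3]1(=O)[CH2:6][CH:9]=[CH:1][CH2:5]1` is a five-membered ring made of S3 and four carbons. S3 carries two oxygens, each drawn with a double bond, and its two remaining bonds go to the methylene carbons C6 and C5. These two carbons are joined to C9 and C1, which bear one hydrogen each and share the one carbon-carbon double bond of the ring. Read around the ring, the sequence is S3, C6, C9, C1, C5 and back to S3. The connections are symmetric as drawn: C6 matches C5, and C9 matches C1.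

The four carbons stay linked in the sequence C6, C9, C1, C5, and the product `C=CC=C` is an open chain of four carbons with a double bond at each end. S3 departs with both its oxygens as `O=S=O`, keeping those two double bonds and giving up both its carbon neighbours. No hydrogen moves, and no atom on either side carries a formal charge.

Counting the bonds as drawn, the reactant has one carbon-carbon double bond and two carbon-sulfur single bonds, and the products have two carbon-carbon double bonds and no carbon-sulfur bond. One molecule gives two, and the ring is gone.

No structure was relaxed in a solvent: each number there rests on single points at the gas-phase geometries and is set against the gas phase; energies are electronic, at B3LYP-D3(BJ)/def2-SVP, the barrier counted from the minimum at the reactant end of the path; 0.5 kcal/mol or less counts as about the same. The calculation gives this step a barrier of 19.3 kcal/mol in the gas phase. In acetonitrile the conductor-like model raises the barrier by 1.7 kcal/mol and SMD raises it by 1.6 kcal/mol. In toluene the conductor-like model raises the barrier by 1.0 kcal/mol and SMD raises it by 0.8 kcal/mol. In the conductor-like model the barrier comes out 0.7 kcal/mol higher in acetonitrile than in toluene. Charges are IAO charges. The labelled atoms are, as drawn, S3 and the four carbons C6, C9, C1 and C5, and the bonds that change at them are C6-S3 and C5-S3, which break, C6-C9 and C1-C5, which rise to double bonds, and C9-C1, which drops to a single bond. At the transition state the labelled atoms bear 0.61 e less charge, signs aside, than at the reactant end of the path. Take the 7,221 steps computed alike whose labelled atoms bear over 0.10 e less charge, signs aside, at the transition state: in every 100 of them acetonitrile in the conductor-like model lowers the barrier in 31, leaves it about the same in 37 and raises it in 32; this step is among the 32 with the higher barrier; in SMD acetonitrile raises this step's barrier. With the geometries unchanged, a better level, ωB97M-V/def2-TZVP, gives this step a gas-phase barrier of 33.4 kcal/mol.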